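How close can a forecast made from the structures alone come to the barrier and the bond lengths of this step?

Let us begin with what the forecaster had. It saw the structures, the bonds that change, the level, the medium and what was asked, and it saw no number of the calculation. This is the reaction in front of it: `C(NC(C)=O)C[N:7](CCC[CH2:5][Br:9])CCNC(=O)Cn1cnc2c1nc([nH]c2=O)N>>N(CC[N+:7]1(CCC[CH2:5]1)CCNC(Cn1c2nc(N)[nH]c(=O)c2nc1)=O)C(=O)C.[Br-:9]`. The change drawn is a displacement of bromide by an amine of the same chain, which closes a ring. On the left, N7 carries three carbon chains, and the one that is four carbons long ends in C5, which bears Br9. On the right, N7 has a formal positive charge and stands in a ring, and bromide appears as an anion. That ring has five atoms. N7-C5 forms and C5-Br9 breaks.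

The forecaster reasoned that charge would separate in this step. In the gas phase nothing would ease the developing ions, and that should make the step costly. The forecaster expected a late transition state for that reason. Against this, the forecaster argued that bromide would be a good leaving group. It thought the tertiary amine would be a good nucleophile, and it reasoned that the tether would hold the two reacting atoms close. The forecaster judged that the two amide nitrogen-hydrogen groups could reach the departing bromide. Such contacts should lower the barrier, although similar contacts in the reactant might recover part of the cost. For the geometry, the forecaster expected C5-Br9 to be strongly stretched. It reasoned that N7-C5 would be fairly advanced.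

Now to the calculation. Behind geometries and energies stands a neural network potential, OrbMol v2. The zero is the path's first minimum, in gas-phase electronic energy. Comparing the two sides of the step, the calculation yields a reaction energy that comes to -4.7 kcal/mol from one end of the path to the other, where the products remain together as an ion pair. The height of the saddle point comes next. This step has a barrier of 16.6 kcal/mol. The blind guess of 21.0 kcal/mol for the barrier turned out 4.4 kcal/mol too high. A single initial conformer underlies the barrier.

Let us turn to the bonds themselves. GFN2-xTB yielded the Wiberg bond orders. The saddle point carries a bond order of 0.58 for C5-Br9 at the saddle point, beside a bond order of 0.27 for N7-C5. For the breaking bond, the reactant has C5-Br9 of length 1.97 Å at the path's reactant end. The optimised saddle point shows C5-Br9 at 2.46 Å at the saddle. The forecast of 2.58 Å for C5-Br9 turned out 0.12 Å too long. For the forming bond, the product has N7-C5 of length 1.54 Å at the end of the path. The saddle point shows N7-C5 measuring 2.15 Å in the transition structure. The forecast of 2.05 Å for N7-C5 came out 0.10 Å too short. By both the bond orders and the lengths, the transition state lies earlier than the forecaster expected. The potential imitates ωB97M-V with def2-TZVPD.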